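`C/[CH:1]=[CH:3]/[CH2:8][O:2]/[CH:5]=[CH:7]\C1CC1>>C[C@H:1]([CH:3]=[CH2:8])[C@H:7](C1CC1)[CH:5]=[O:2]`

`C/[CH:1]=[CH:3]/[CH2:8][O:2]/[CH:5]=[CH:7]\c1ccncc1>>C[C@@H:1]([CH:3]=[CH2:8])[C@@H:7](c1ccncc1)[CH:5]=[O:2]`

Read from left to right, both reactions drawn here are of one class: each is a Claisen-type [3,3]-sigmatropic rearrangement of an allyl vinyl or allyl aryl ether, sulfide or amine.

One group separates the two structures, and it stands on C7: the cyclopropyl member carries a three-membered carbon ring there, and the 4-pyridyl member carries a six-membered ring containing one nitrogen, bonded to C7 through the ring carbon across from that nitrogen. The rest of the drawing is common to both. Each reactant is an ether with O2 as its central atom. On one side of O2 lies the vinyl unit, in which C5 is double-bonded to C7. On the other side lies the allyl unit, in which the methylene carbon C8 is joined to C3, and C3 is double-bonded to C1, which bears a methyl group. In both reactions, C7-C1 forms and O2-C8 breaks. C5-O2 and C8-C3 each rise to a double bond, while C7-C5 and C3-C1 each drop to a single bond. The varied group therefore sits directly on a reacting atom, one end of the new carbon-carbon bond. Each product is an aldehyde with C5 as its carbonyl carbon. C7 bears this aldehyde group, the varied group and C1; C1 bears the methyl group and a terminal vinyl group made up of C3 and C8.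

All barriers here are electronic energies from one level, B3LYP-D3(BJ)/def2-SVP; both media use one set of geometries, optimised in the gas phase; either member's barrier starts from the reactant at its lowest located minimum; two barriers that lie 1.0 kcal/mol or less apart count as too close to call. Each member's transition state is a boat; the chair paths are not compared here.

In the gas phase the barrier is 29.0 kcal/mol for the cyclopropyl member and 27.0 kcal/mol for the 4-pyridyl member; the 4-pyridyl member's is the lower by 2.0 kcal/mol.

The barriers in a conductor-like polarizable continuum model of acetonitrile are 27.2 kcal/mol for the cyclopropyl member and 26.0 kcal/mol for the 4-pyridyl member, a gap of 1.2 kcal/mol with the 4-pyridyl member as the lower.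

The barriers move by -1.8 kcal/mol for the cyclopropyl member and by -1.0 kcal/mol for the 4-pyridyl member between the gas phase and the conductor-like model of acetonitrile; the gap, the 4-pyridyl member's barrier less the cyclopropyl member's, goes from -2.0 kcal/mol to -1.2 kcal/mol: a move of 0.8 kcal/mol.

Taking the counted pairs of the class together, 1,479 pairs of 1,517 reactions, 1.3 kcal/mol is the median size of a barrier's move and 0.4 kcal/mol that of a gap's; eight of ten gaps move by 1.0 kcal/mol or less; where the gap is called in the gas phase, in 855 pairs, the order holds in the conductor-like model of acetonitrile in 730, turns in 1 and is too close to call in 124; this pair is one of those counted.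

As for a further pair of this class, the estimate of the gap in the conductor-like model of acetonitrile is the gap in the gas phase, to within 1.0 kcal/mol in eight cases of ten; the barriers themselves move at least twice as far: 1.3 kcal/mol in the median against 0.4 kcal/mol; none of these numbers says how accurate the continuum model is.

The gap of this pair moves by 0.8 kcal/mol, which lies within the 1.0 kcal/mol that covers eight cases of ten; the order of the two holds, with the 4-pyridyl member the lower in the gas phase as in the conductor-like model of acetonitrile.

How often such an estimate holds was counted on some computed cases of the class; for further cases it may hold less often.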